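`CCOC(=O)[C:4]([C:1](C)=[CH2:7])=[N+:2]=[N-:5]`

Which bonds have to be made and broken between C7, N5 and their neighbours? Here is the step as drawn: `CCOC(=O)[C:4]([C:1](C)=[CH2:7])=[N+:2]=[N-:5]>>CCOC(=O)[C:4]1=[C:1](C)[CH2:7][N:5]=[N:2]1`. The step drawn here, read from left to right, is a 1,5-electrocyclisation of a vinyldiazo compound to a 3H-pyrazole.

One new bond has to be made, C7-N5, and the drawing breaks no bond outright. C7-C1 and C4-N2 drop to single bonds, and C1-C4 rises to a double bond. On the left stands an open chain, `[CH2:7]=[C:1](C)[C:4](=[N+:2]=[N-:5])C(=O)OCC`. C4 is the diazo carbon: it carries N2, which carries the end nitrogen N5, and the drawing puts a positive charge on N2 and a negative charge on N5. C4 also carries the ethyl ester group and C1. C1 carries a methyl group and the methylene end C7, which has two hydrogens. On the right stands `CCOC(=O)[C:4]1=[C:1](C)[CH2:7][N:5]=[N:2]1`, a ring of five atoms, made up of C4, C1, C7, N5 and N2, with no formal charges. The end nitrogen N5 has N2 as its one partner on the left; on the right it is bonded to N2 and C7. C7 keeps its two hydrogens and now stands between C1 and N5, and neither nitrogen carries a hydrogen.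

The two levels differ in how the energy is computed, not in the structures: the geometries are those of B3LYP-D3(BJ)/def2-SVP; the energies are electronic, in the gas phase; reaction energies are differences between the reactant and the product, each at its lowest located minimum. From B3LYP-D3(BJ)/def2-SVP to ωB97M-V/def2-TZVP this step's reaction energy goes from -3.6 kcal/mol to -10.4 kcal/mol; the shift is -6.8 kcal/mol. For this class (97 counted steps), the median shift is -6.7 kcal/mol and eight of ten fall between -7.8 kcal/mol and -5.7 kcal/mol; this step, one of those counted, lies inside that span. With a further step of this class in hand, its reaction energy at B3LYP-D3(BJ)/def2-SVP less 6.7 kcal/mol stands for the one at ωB97M-V/def2-TZVP, give or take 1.1 kcal/mol (how far that span reaches from its median); the margin is on the shift between the two levels alone, not on how accurate either level is. On this step: -3.6 kcal/mol less 6.7 kcal/mol gives -10.3 kcal/mol; the value computed at ωB97M-V/def2-TZVP is -10.4 kcal/mol; the two values lie 0.1 kcal/mol apart, inside the margin.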